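Let us put the two structures on the board: `CC(=O)[N-:7][N+:6](C)=[CH2:9].C[C:2]#[C:3]CC#N>>CC(=O)[N:7]1[N:6](C)[CH2:9][C:2](C)=[C:3]1CC#N`. The forecaster reasoned that the two ends of the dipole would be unlike. The forecaster expected the methylene carbon C9 to be the softer, carbanion-like end and to pair with the methyl-bearing carbon C2, but was mistaken in calling C9 carbanion-like, since it is the iminium-like, electrophilic end of this dipole.

The step drawn here, read from left to right, is a 1,3-dipolar cycloaddition of an azomethine imine to an alkyne. Partner A is `[CH2:9]=[N+:6](C)[N-:7]C(C)=O`, which bears N6, N7 and C9, and partner B is `C[C:2]#[C:3]CC#N`, which bears C2 and C3.

We read the drawing slowly. C9 is the methylene end of partner A, N6 carries a methyl group and N7 carries an acetyl group. In partner B, C2 carries a methyl group and C3 carries a cyanomethyl group. The bonds that must form are C9-C2 and N7-C3. C9-N6 drops to a single bond in the drawing, and C2-C3 is a triple bond on the left and a double bond on the right. The drawn product holds a five-membered ring with its two nitrogens adjacent.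

Now we follow the forecast along this drawing. The forecaster reasoned that the acetyl group would draw the negative charge of N7 into the carbonyl. The forecaster concluded, mistakenly, that this would make N7 the less nucleophilic end; in an azomethine imine the terminal nitrogen is the nucleophilic end, even when it carries an acetyl group. The cyanomethyl group was thought to pull a little electron density away from C3. The forecaster inferred, probably wrongly, that C3 would then be the more electrophilic alkyne carbon and the natural partner of the nitrogen end; such a group usually makes the far carbon, here C2, the more electrophilic one. From all this the forecaster expected C9-C2 to be clearly developed at the transition state and N7-C3 to stay long. For the height of the barrier, the forecaster reasoned that the triple bond would carry no strongly activating conjugated group. The frontier-orbital match was expected to be limited for that reason, and the forecaster judged the barrier accessible all the same. The forecaster pictured an alkyne only beginning to bend and a dipole partly pyramidalized. The forecaster concluded that the transition state would be central.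

Now we go to the calculation. The path has a single stage. We start with the carbon-carbon contact, and the optimised structure has a C9-C2 distance of 2.15 Å at the transition state. The forecast of 2.20 Å for C9-C2 came out 0.05 Å too long, which counts as a hit. The path then ends with a C9-C2 distance of 1.51 Å at the product end of the path.

Next on the board is an N7-C3 distance of 2.38 Å at the transition state. The forecast of 2.45 Å for N7-C3 came out 0.07 Å too long, which counts as a hit. This contact ends with an N7-C3 distance of 1.42 Å at the product end of the path.

We turn from distances to the bonding itself. Charges are IAO charges and bond orders are Wiberg bond orders in the IAO basis, at B3LYP-D3(BJ)/def2-SVP. For the forming contacts we read C9-C2 with a bond order of 0.35 at the transition state and N7-C3 with a bond order of 0.22. The multiple bonds of the partners appear as C9-N6 with a bond order of 1.39 and C2-C3 with a bond order of 2.45. Put as progress, C9-C2 stands at 35% of its change in bond order, and N7-C3 stands at 21% of its change in bond order. The two forming bonds have made 28% of their change in bond order on average. On the look of this structure, the blind forecast that the transition state would be central does not hold: this is an early transition state. As for the charge between the partners, partner A has given up 0.04 e of charge at the transition state, and partner B has taken up 0.04 e of charge at the transition state.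

Now for the energies, with the convention first: unless something else is named, an energy here is an electronic energy at ωB97M-V/def2-TZVP on geometries from B3LYP-D3(BJ)/def2-SVP in the gas phase and a barrier is counted from the complex of the two partners. Across the whole step the calculation has a reaction energy that comes to -47.3 kcal/mol between the minima at the two ends of the path, in electronic energy at ωB97M-V/def2-TZVP//B3LYP-D3(BJ)/def2-SVP in the gas phase.

What does it cost to bring the partners into shape? The electronic distortion energy of partner A at B3LYP-D3(BJ)/def2-SVP in the gas phase, 14.0 kcal/mol, and that of partner B, 13.3 kcal/mol, are about the same. Against that cost stands an electronic interaction energy of -20.1 kcal/mol between the two distorted partners at the transition state at B3LYP-D3(BJ)/def2-SVP in the gas phase. The 14.0 kcal/mol of electronic energy to distort partner A, the 13.3 kcal/mol of electronic energy to distort partner B and the electronic interaction energy of -20.1 kcal/mol between them add up to the barrier of 7.2 kcal/mol in electronic energy above the separated molecules at B3LYP-D3(BJ)/def2-SVP in the gas phase. Beside it we write a 19.6 kcal/mol barrier above the complex of the two partners, in electronic energy at B3LYP-D3(BJ)/def2-SVP in the gas phase. One caution: in a basis of this size each partner borrows the other's basis functions once the two are close, which lowers the complex and the transition state by a few kcal/mol against the separated molecules (basis-set superposition).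

Next we put a continuum around the system and look again. At B3LYP-D3(BJ)/def2-SVP, in electronic energy, the SMD (solvation model based on density) continuum model of toluene in place of the gas phase raises the barrier, counted from the separated molecules, by 1.8 kcal/mol. At B3LYP-D3(BJ)/def2-SVP, in electronic energy, the SMD (solvation model based on density) continuum model of acetonitrile in place of the gas phase raises the barrier, counted from the separated molecules, by 2.5 kcal/mol.

We come back to the gas phase and to the complex as our zero. For the climb we now have a 21.8 kcal/mol barrier above the complex of the two partners, in electronic energy at ωB97M-V/def2-TZVP//B3LYP-D3(BJ)/def2-SVP in the gas phase. The blind forecast of 19.0 kcal/mol for the barrier in electronic energy above the complex of the two partners at ωB97M-V/def2-TZVP//B3LYP-D3(BJ)/def2-SVP in the gas phase came out 2.8 kcal/mol too low.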